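The tetrazole ring of `CN(C)C(=O)c1cccc(-[n:3]2[n:7][n:8][c:6](C)[n:2]2)c1` carries an aryl group on N3 and a methyl group on C6, and the dimethylamide group stands meta to N3 on that aryl ring. This five-membered ring holds N2 between N3 and C6, while N7 is bonded to N3 and N8 is bonded to C6. The step is drawn as `CN(C)C(=O)c1cccc(-[n:3]2[n:7][n:8][c:6](C)[n:2]2)c1>>CN(C)C(=O)c1cccc([N-:3][N+:2]#[C:6]C)c1.[N:8]#[N:7]`. The step drawn here, read from left to right, is a loss of dinitrogen from a 2,5-disubstituted tetrazole to a nitrile imine.

As drawn, C6-N8 breaks and N3-N7 breaks. N7 and N8 leave as `[N:8]#[N:7]`, and N3, N2 and C6 stay with the aryl group in `C[C:6]#[N+:2][N-:3]c1cccc(C(=O)N(C)C)c1`, which has a formal negative charge on N3 and a formal positive charge on N2. The product drawing shows C6-N2 as a triple bond, and N7-N8 is the triple bond of dinitrogen.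

The saddle point of this step and the minima on both sides were optimised at B3LYP-D3(BJ)/def2-SVP, and the other two levels are single points on those geometries. How high is the barrier at each level, and how far does the number differ from one level to another? What does the reaction energy come to at each? Barriers are counted from the reactant at its lowest located minimum; unless something else is named they are given in electronic energy, in the gas phase, at B3LYP-D3(BJ)/def2-SVP.

What does leaving the geometry's own level do to the barrier? Set against B3LYP-D3(BJ)/def2-SVP, B3LYP/6-31G(d)//B3LYP-D3(BJ)/def2-SVP moves the barrier, counted from the reactant at its lowest located minimum, by 0.8 kcal/mol, which counts as about the same, both in electronic energy in the gas phase. For the second single-point level, set against B3LYP-D3(BJ)/def2-SVP, M06-2X/def2-TZVP//B3LYP-D3(BJ)/def2-SVP raises the barrier, counted from the reactant at its lowest located minimum, by 6.0 kcal/mol, both in electronic energy in the gas phase. As for the barriers themselves, on the geometries optimised at B3LYP-D3(BJ)/def2-SVP, the saddle point's and those of the minima on both sides, the barrier in electronic energy above the reactant at its lowest located minimum in the gas phase comes to 38.9 kcal/mol at B3LYP-D3(BJ)/def2-SVP, 38.1 kcal/mol at B3LYP/6-31G(d) and 44.9 kcal/mol at M06-2X/def2-TZVP.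

The two sides of the equation remain to be compared. The calculation arrives at a reaction energy of 21.4 kcal/mol in electronic energy between the separate, relaxed molecules of the two sides at B3LYP-D3(BJ)/def2-SVP in the gas phase. Next stands a reaction energy of 19.5 kcal/mol in electronic energy between the separate, relaxed molecules of the two sides at B3LYP/6-31G(d)//B3LYP-D3(BJ)/def2-SVP in the gas phase. The third value is a reaction energy of 18.0 kcal/mol in electronic energy between the separate, relaxed molecules of the two sides at M06-2X/def2-TZVP//B3LYP-D3(BJ)/def2-SVP in the gas phase.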